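Look at what sits on the reacting atoms in this step: `[CH:2]#[N+:4][S-:1].C[C:5]1=[CH:8]CCC1=O>>C[C@:5]12C(=O)CC[C@H:8]1[CH:2]=[N:4][S:1]2`. The step drawn here, read from left to right, is a 1,3-dipolar cycloaddition of a nitrile sulfide to an alkene.

The nitrile sulfide is a three-atom chain. What does its carbon carry? C2 bears one hydrogen, and its other bonds are the triple bond to N4. N4 stands in the middle of the chain with a positive formal charge. S1 stands at the other end with a negative formal charge and carries no substituent.

Now the second molecule, a ketone with a five-membered ring. Its carbon-carbon double bond joins C5 and C8. C5 bears a methyl group and is bonded directly to the carbonyl carbon. C8 bears one hydrogen and is bonded to a methylene group of the ring. C5 has no hydrogen at all, and the carbonyl group stands next to C5 alone.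

Which atoms join? The labels pair the two ends of the chain with the two alkene carbons: C2 with C8, and S1 with C5. Two bonds form, C2-C8 and S1-C5. C8-C5 drops to a single bond. C2-N4, a triple bond as drawn, is a double bond in the product.

What is new in the product? It holds a second five-membered ring, fused to the ketone ring along C5-C8. C5 now bears sulfur beside its methyl group, and C8 bears C2 beside its hydrogen. Both formal charges are gone.

The geometries come from B3LYP-D3(BJ)/def2-SVP; the barriers, electronic energies in the gas phase, count from the separated molecules. From B3LYP-D3(BJ)/def2-SVP to B3LYP-D3(BJ)/def2-TZVP this step's barrier goes from 4.0 kcal/mol to 6.9 kcal/mol: by +2.9 kcal/mol. Eight of ten of the 462 steps of its class computed alike show a move between +2.2 kcal/mol and +4.2 kcal/mol, with a median of +3.0 kcal/mol: this step lies inside that span. In eight of ten or more of these steps the class's median, added to the barrier at B3LYP-D3(BJ)/def2-SVP, gave the barrier at B3LYP-D3(BJ)/def2-TZVP to within 1.2 kcal/mol: on a next step of the class computed alike allow for that much. On this step itself 4.0 kcal/mol with the median added gives 7.0 kcal/mol, 0.1 kcal/mol from the 6.9 kcal/mol at B3LYP-D3(BJ)/def2-TZVP: within that allowance; taken as it is, the barrier at B3LYP-D3(BJ)/def2-SVP misses that at B3LYP-D3(BJ)/def2-TZVP by 2.9 kcal/mol; this step is itself among the 462 steps counted.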